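Let us start with what is drawn. The reactant is `C[C@@:2]1(c2ccncc2)[CH2:8][C:9](=O)[O:7]1`, a four-membered ring made of one oxygen and three carbons. C2 is the ring carbon bonded to the ring oxygen O7, and it carries a methyl group and a pyridyl ring. C8 is a methylene, joined to C2 on one side and to the carbonyl carbon C9 on the other. C9 bears the carbonyl oxygen outside the ring and is tied to O7 inside it.

The products are `C[C:2](c1ccncc1)=[CH2:8]` and `O=[C:9]=[O:7]`. Two ring bonds have to go: C2-O7 breaks and C8-C9 breaks. What stays of the ring changes its character: C8-C2 rises to a double bond in the alkene, and O7-C9 rises to a double bond in carbon dioxide.

What would one expect from the drawing alone? The forecaster reasoned that C2, tertiary and bearing the pyridyl ring, could take up developing positive character. It reasoned that O7 could take up negative character as part of a carboxylate-like fragment. The forecaster concluded that C2-O7 would stretch before C8-C9. The forecaster pictured a saddle point like a partly opened ring, and it judged that this geometry would be central. No intermediate was expected between reactant and products, so the path should run in one stage. For the height of the climb, the forecaster argued that the aryl and methyl groups on C2 should help, and it committed to a value on those grounds.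

Now we walk the path from the reactant end, and we need our conventions on the board. On the bookkeeping of bonds, by bond order is meant the Wiberg bond order in the IAO basis, by charge the IAO charge. On the energies, barriers are counted from the minimum at the reactant end of the path; unless something else is named they are given in electronic energy, in the gas phase, at B3LYP-D3(BJ)/def2-SVP.

We stop at a point on the way up and look at the two ring bonds that have to go. 24% into the stretch of the path in which the bonds change, the electronic energy at B3LYP-D3(BJ)/def2-SVP in the gas phase stands at 21.5 kcal/mol above the minimum at the reactant end of the path; C8-C9 is 1.54 Å long (bond order 0.90), C2-O7 is 1.92 Å long (0.60).

The next thing to look at is the top of the profile, with the same two bonds side by side. 55% into that stretch the energy stands at 33.8 kcal/mol; C8-C9 is 1.74 Å long (bond order 0.61), C2-O7 is 2.21 Å long (0.16).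

Where does that top lie among the bond changes? The blind forecast that the transition state would be central holds: judged by how far the bond changes have come, the transition state is central.

Do the two breaking bonds go together or one after the other? Now the sequence: the forecast that C2-O7 would change before C8-C9 along the path holds: along the path C8-C9 lags behind C2-O7.

What about the shape of the profile as a whole? The forecast that the path would run in one stage holds: the path has a single stage.

That leaves the height. Along this path the calculation finds a barrier in electronic energy above the minimum at the reactant end of the path at B3LYP-D3(BJ)/def2-SVP in the gas phase that comes to 33.8 kcal/mol. On the same geometries, a second treatment of the energy yields a barrier in electronic energy above the minimum at the reactant end of the path at ωB97M-V/def2-TZVP//B3LYP-D3(BJ)/def2-SVP in the gas phase that comes to 39.5 kcal/mol. As for the number put down from the structures alone, the blind forecast of 33.0 kcal/mol for the barrier in electronic energy above the minimum at the reactant end of the path at B3LYP-D3(BJ)/def2-SVP in the gas phase came out 0.8 kcal/mol too low, which counts as a hit.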